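Let us take the bonds of this step, drawn as `[OH+]=C([CH:8]=[CH2:9])/[C:3](C(F)(F)F)=[CH:6]/C(F)(F)F>>OC1=[C:3](C(F)(F)F)[C@@H:6](C(F)(F)F)[CH2:9][CH+:8]1`. The one bond to make is C9-C6, and no bond has to break entirely. In the same step, C3-C6 drops to a single bond, C9-C8 drops to a single bond, the carbon-oxygen bond drops to a single bond, and the bond from C3 to the carbon that bears the oxygen rises to a double bond. As drawn, from left to right, this step is a Nazarov cyclisation.

The product is drawn with a five-membered ring. Now the groups on the reacting atoms: C9 is a methylene end, C6 carries a hydrogen and a trifluoromethyl group, and C3 carries a second trifluoromethyl group. C3 and C8 are both bonded to the carbon that bears the oxygen. The formal positive charge stands on that oxygen in the reactant and on C8 in the product.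

We want to follow these bonds along the path. The bond orders are of Wiberg's kind, in the IAO basis and the charges are IAO charges, at B3LYP-D3(BJ)/def2-SVP. At the saddle point, how long is the new bond, and how far have the bonds come? The optimised structure has C9-C6 measuring 2.11 Å at the transition state, and then comes C9-C6 measuring 1.54 Å at the product end of the path. The saddle point carries a C9-C6 bond order of 0.42 at the transition state, a C3-C6 bond order of 1.40 and a C9-C8 bond order of 1.46. C9-C6 has covered 41% of the way to its product bond order. This is a central transition state, and the path has a single stage.

Does charge gather on either end of the new bond as the two atoms meet? The calculation assigns a charge of -0.12 e on C9 at the reactant end of the path and a charge of -0.16 e on C9 at the transition state. Its partner shows a charge of -0.07 e on C6 at the reactant end of the path and a charge of -0.08 e on C6 at the transition state.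

How high is the climb? Energies are given in electronic energy at ωB97X-D/def2-SVP//B3LYP-D3(BJ)/def2-SVP in the gas phase, unless something else is named, and a barrier is counted from the reactant at its lowest located minimum. In the calculation, keeping the structures of the saddle point and of the minima on both sides as B3LYP-D3(BJ)/def2-SVP gave them, the barrier in electronic energy above the reactant at its lowest located minimum in the gas phase is 16.6 kcal/mol at B3LYP-D3(BJ)/def2-SVP, 16.4 kcal/mol at B3LYP-D3(BJ)/6-31G(d), 17.0 kcal/mol at M06-2X/6-31G(d), 14.1 kcal/mol at PBE0-D3(BJ)/def2-SVP and 16.8 kcal/mol at ωB97X-D/def2-SVP. What does a continuum medium do to that climb? The calculation finds that going from the gas phase to the SMD (solvation model based on density) continuum model of toluene at B3LYP-D3(BJ)/def2-SVP, in electronic energy, lowers the barrier, counted from the reactant at its lowest located minimum, by 2.1 kcal/mol. Likewise, going from the gas phase to the SMD (solvation model based on density) continuum model of acetonitrile at B3LYP-D3(BJ)/def2-SVP, in electronic energy, lowers the barrier, counted from the reactant at its lowest located minimum, by 3.8 kcal/mol. Where does the step end? The computed end point is a reaction energy in electronic energy between the separate, relaxed molecules of the two sides at ωB97X-D/def2-SVP//B3LYP-D3(BJ)/def2-SVP in the gas phase that comes to -11.3 kcal/mol.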